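What happens, bond by bond, on the path of `c1cc([C:1]([CH:9]=[C:2]=[O:4])=[O:10])ccn1.C[C:5]#[C:3]C>>C[c:5]1[o:10][c:1](-c2ccncc2)[cH:9][c:2](=[O:4])[c:3]1C`?

C1 carries the pyridine ring and the carbonyl oxygen O10. C9 bears one hydrogen and links C1 to the ketene carbon C2, which carries O4. C3 and C5 are the two alkyne carbons, and each bears a methyl group. Two bonds form, O10-C5 and C2-C3. The drawn product holds a new six-membered ring with one oxygen atom in it. C1, C9 and C2 all end up in that ring, and O4 stands on C2 as the ring carbonyl oxygen. As drawn, from left to right, this step is a [4+2] cycloaddition of an alpha-oxoketene with an alkyne to a 4H-pyran-4-one.

The forecaster reasoned that the central ketene carbon C2 would be strongly electrophilic and exposed. The forecaster thought the alkyne would be moderately electron-rich, so it expected C3 to approach C2 and build that bond ahead of O10-C5. The forecaster judged O10 a weak nucleophile toward an alkyne carbon, and it reasoned that O10-C5 would become favourable only once charge had shifted onto the ketene fragment. The forecaster pictured one transition state with O10-C5 closing in a later phase, so it expected a path in two stages. The forecaster judged the alkyne a sluggish partner, and it expected that to raise the barrier. The forecaster reasoned that the transition state should lie about midway between the complex and the ring product, and so be central.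

Now to the calculation. Energies are given in electronic energy at B3LYP-D3(BJ)/def2-SVP in the gas phase, unless something else is named, and a barrier is counted from the complex of the two partners. By bond order is meant the Wiberg bond order in the IAO basis.

Start with the distances O10-C5 and C2-C3: 2% into the stretch of the path in which the bonds change, the electronic energy at B3LYP-D3(BJ)/def2-SVP in the gas phase stands at 13.2 kcal/mol above the complex of the two partners; O10-C5 is 2.59 Å long (bond order 0.02), C2-C3 is 2.43 Å long (0.10).

Where on the way does the transition state lie? The transition state comes at 35% of the stretch of the path in which the bonds change. Looking at the two forming bonds there, at the transition state, C2-C3 is further along than O10-C5. The blind forecast that the transition state would be central does not hold: the two forming bonds have made 28% of their change in bond order at the transition state, on average: by that measure (under 40% early, over 60% late) it is early; where it lies on the way, in per cent of the stretch, is another measure.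

How high does the path climb? The calculation arrives at a barrier of 26.3 kcal/mol in electronic energy above the complex of the two partners at ωB97M-V/def2-TZVP//B3LYP-D3(BJ)/def2-SVP in the gas phase. The path's own profile has a barrier of 20.4 kcal/mol in electronic energy above the complex of the two partners at B3LYP-D3(BJ)/def2-SVP in the gas phase. The blind forecast of 24.0 kcal/mol for the barrier in electronic energy above the complex of the two partners at B3LYP-D3(BJ)/def2-SVP in the gas phase was 3.6 kcal/mol too high.

Do the bonds change together or one after the other? The blind forecast that C2-C3 would change before O10-C5 along the path holds: along the path O10-C5 lags behind C2-C3. C2-C3 reaches half of its change at 37% of the stretch of the path in which the bonds change, while O10-C5 reaches half of its change at 68% of that stretch. As for the shape of the path, the blind forecast that the path would run in two stages does not hold: along the path the bonds change in one stage.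

The next point again concerns O10-C5 and C2-C3: 50% into the stretch of the path in which the bonds change, the electronic energy at B3LYP-D3(BJ)/def2-SVP in the gas phase stands at 18.4 kcal/mol above the complex of the two partners; O10-C5 is 2.25 Å long (bond order 0.24), C2-C3 is 1.66 Å long (0.71). The point at 50% of that stretch is not the path's end: its energy stands 72.5 kcal/mol above the minimum at the product end of the path. The calculation gives a reaction energy in electronic energy between the minima at the two ends of the path at B3LYP-D3(BJ)/def2-SVP in the gas phase that comes to -54.1 kcal/mol.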